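Two bonds have to be made in `C[C:7](=[O:5])/[CH:2]=[CH:8]/Cl.C[C:1](C)=[CH:6]c1ccco1>>C[C:7]1=[CH:2][C@@H:8](Cl)[C@@H:6](c2ccco2)[C:1](C)(C)[O:5]1`: C8-C6 and O5-C1. C8-C2 drops to a single bond, C7-O5 drops to a single bond, C6-C1 drops to a single bond, and C2-C7 rises to a double bond.

The ring of the product runs through O5, C7, C2, C8, C6 and C1. Chlorine stands on C8, the furan ring on C6, two methyl groups on C1, and the remaining methyl group on C7. As drawn, from left to right, this step is a hetero-Diels-Alder reaction of a heterodiene with an alkene.

Where do the structures of this step come from? The saddle point and the minima on both sides were optimised at B3LYP-D3(BJ)/def2-SVP. At that saddle point the reacting atoms form a ring of six atoms, and the transition state is endo. Every other level here is a single point on those structures.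

That leaves several questions open. Which way does each of the other levels take the barrier, and by how much? What are the barriers themselves? And what is the energy of the whole step at each level?

Here the level is B3LYP-D3(BJ)/def2-SVP in the gas phase, energies are told in electronic energy and a barrier is measured from the separated molecules, save where something else is named.

What does the dispersion term do to the barrier? At B3LYP-D3(BJ)/def2-SVP, in electronic energy, the D3(BJ) dispersion term lowers the barrier, counted from the separated molecules, by 12.9 kcal/mol.

What do the two remaining levels do to it? The one with the first basis set comes next. In electronic energy in the gas phase, the change from B3LYP-D3(BJ)/def2-SVP to M06-2X/6-31G(d)//B3LYP-D3(BJ)/def2-SVP raises the barrier, counted from the separated molecules, by 3.6 kcal/mol. The same functional with the second basis set is the last to ask about. In electronic energy in the gas phase, the change from B3LYP-D3(BJ)/def2-SVP to M06-2X/def2-TZVP//B3LYP-D3(BJ)/def2-SVP raises the barrier, counted from the separated molecules, by 7.2 kcal/mol.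

With the shifts told, how high is the saddle point itself? Level after level on the same structures (the saddle point and the minima on both sides, from B3LYP-D3(BJ)/def2-SVP), the barrier in electronic energy above the separated molecules in the gas phase reads 15.9 kcal/mol at B3LYP-D3(BJ)/def2-SVP, 28.8 kcal/mol at B3LYP/def2-SVP, 19.5 kcal/mol at M06-2X/6-31G(d) and 23.1 kcal/mol at M06-2X/def2-TZVP.

Now the whole step, from the two reactants to the ring. First comes a reaction energy of -28.6 kcal/mol between the separate, relaxed molecules of the two sides, in electronic energy at B3LYP-D3(BJ)/def2-SVP in the gas phase. The calculation then places a reaction energy of -16.6 kcal/mol between the separate, relaxed molecules of the two sides, in electronic energy at B3LYP/def2-SVP//B3LYP-D3(BJ)/def2-SVP in the gas phase. The third value in the series is a reaction energy of -34.6 kcal/mol between the separate, relaxed molecules of the two sides, in electronic energy at M06-2X/6-31G(d)//B3LYP-D3(BJ)/def2-SVP in the gas phase. The step closes this series with a reaction energy of -29.1 kcal/mol between the separate, relaxed molecules of the two sides, in electronic energy at M06-2X/def2-TZVP//B3LYP-D3(BJ)/def2-SVP in the gas phase.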